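In `COC(=O)[C:6]1=[C:2](F)[N:4](C)[C:1](=[O:5])[C:7]1=[O:9]>>COC(=O)[C:6](/[C:2](F)=[N:4]/C)=[C:7]=[O:9].[C-:1]#[O+:5]`, which bonds between which atoms have to be made and broken?

Two bonds have to break, N4-C1 and C1-C7, and both of them end at C1. As drawn, from left to right, this step is a loss of carbon monoxide from a pyrrole-2,3-dione to an imidoylketene. Let us go through the reactant slowly. It is a five-membered ring of C6, C2, N4, C1 and C7. Walk around it from C6: a double bond joins C6 to C2, and single bonds join C2 to N4, N4 to C1, C1 to C7, and C7 back to C6. Each ring atom carries one group outside the ring. C6 bears the methyl ester group, C2 a fluorine atom and N4 a methyl group, while C1 and C7 are neighbouring carbonyl carbons, with O5 on C1 and O9 on C7.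

Now look at C1, which is bonded to N4, C7 and O5. Both of its ring bonds break, so C1 leaves with O5 alone, and C1-O5 becomes the triple bond of carbon monoxide, the other product. The ring is open from then on, and N4, C2, C6 and C7 remain as a chain. Along that chain, N4-C2 rises to a double bond, C6-C2 drops to a single bond, and C7-C6 rises to a double bond. In the open product, N4 has its new double bond to C2, and C7 has double bonds to both C6 and O9.

Both barriers are electronic energies in the gas phase, counted from the reactant at its lowest located minimum, on geometries from B3LYP-D3(BJ)/def2-SVP. This step's barrier reads 38.6 kcal/mol at B3LYP-D3(BJ)/def2-SVP and 36.6 kcal/mol at ωB97M-V/def2-TZVP, a move by -2.0 kcal/mol. That move has a median of -2.6 kcal/mol in its class (84 steps computed alike) and runs from -3.9 kcal/mol to -1.6 kcal/mol in eight of ten: this step lies inside that span. Add the class's median to a barrier at B3LYP-D3(BJ)/def2-SVP: in eight of ten or more of these steps the sum lay within 1.3 kcal/mol of the barrier at ωB97M-V/def2-TZVP; on a next step of the class allow for as much. On this step itself 38.6 kcal/mol with the median added gives 36.0 kcal/mol, 0.6 kcal/mol from the 36.6 kcal/mol at ωB97M-V/def2-TZVP: within that allowance.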